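The forecaster saw the structures, the bonds that change, the level and the medium, and no number of the calculation. The reaction as drawn is `C[c:8]1nc[cH:3][n:7][n:1]1.CC[C:5]#[CH:2]>>CC[c:5]1[c:8](C)nc[cH:3][cH:2]1.[N:7]#[N:1]`.

As drawn, from left to right, this step is a Diels-Alder reaction of a triazine or pyridazine with an alkyne in which dinitrogen leaves in the same kinetic step.

From the saddle point the path followed at this level leads down to the aromatic ring and N2 and passes the bicyclic adduct's geometry without stopping at a minimum.

What do the structures show? Partner A is `C[c:8]1nc[cH:3][n:7][n:1]1`, which bears N1, C3, N7 and C8, and partner B is `[CH:2]#[C:5]CC`, which bears C2 and C5. Partner A is a six-membered ring with three nitrogen atoms. C8 carries the methyl group and is bonded to N1, N1 is bonded to N7, and N7 is bonded to C3, which carries a hydrogen. In partner B, C5 carries the ethyl group and C2 is the terminal alkyne carbon. Two bonds form, C8-C5 and C3-C2, and two bonds break, C8-N1 and N7-C3, so N1 and N7 leave as dinitrogen.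

What might the climb cost? The forecaster reasoned that the alkyne carried no activating group and that the frontier orbitals would pair only indifferently. It reasoned that the methyl group would make C8 slightly less electrophilic. The forecaster expected the free energy barrier to combine an electronic barrier with an entropic penalty for bringing two molecules together.

What should the saddle point look like? The forecaster judged that the bond-forming events should govern the transition state. Loss of C8-N1 and N7-C3 was thought to be a later consequence. Both bonds should be stretched only slightly from their ring distances. The forecaster expected C8-N1 to be marginally longer because the methyl-bearing carbon should be the more pyramidalized centre. The forecaster concluded that the transition state would be early because the forming bonds would still be long and the breaking bonds nearly intact.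

What happens to the breaking bonds? The ring has C8-N1 measuring 1.34 Å at the reactant end of the path and then C8-N1 measuring 1.39 Å at the transition state. The forecast of 1.38 Å for C8-N1 came out 0.01 Å too short, which counts as a hit. The other breaking bond has N7-C3 measuring 1.33 Å at the reactant end of the path and then N7-C3 measuring 1.38 Å at the transition state. The forecast of 1.37 Å for N7-C3 came out 0.01 Å too short, which counts as a hit.

And the new contacts? Between the partners, C3-C2 at the transition state, 2.07 Å, is shorter than C8-C5, 2.32 Å.

By bond order is meant the Wiberg bond order in the IAO basis, by charge the IAO charge, at B3LYP-D3(BJ)/def2-SVP. How far have the four bonds come at the saddle point? In the optimised structure, the bond order of C3-C2 at the transition state, 0.40, is larger than that of C8-C5, 0.29, and the bond order of C8-N1 at the transition state, 1.23, and that of N7-C3, 1.24, are about the same. For the forming pair, C8-C5 has covered 21% of the way to its product bond order at the transition state and C3-C2 has covered 28% of the way to its product bond order. For the breaking pair, C8-N1 has covered 14% of the way to its product bond order and N7-C3 has covered 17% of the way to its product bond order. The four forming and breaking bonds have made 20% of their change in bond order on average. The blind forecast that the transition state would be early holds: the saddle point is early.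

How does the path run? The path runs in two stages through a single transition state, with no minimum between them. For the two ring bonds, along the path N7-C3 and C8-N1 change together. Set beside the forming bonds, along the path C8-C5 changes before C8-N1 and along the path C3-C2 changes before N7-C3.

Which frontier pair lies closer? The levels open with the HOMO of partner A at -6.4 eV at B3LYP-D3(BJ)/def2-SVP and the LUMO of partner A at -2.1 eV at B3LYP-D3(BJ)/def2-SVP. Next come the HOMO of partner B at -7.3 eV at B3LYP-D3(BJ)/def2-SVP and the LUMO of partner B at 1.0 eV at B3LYP-D3(BJ)/def2-SVP. The gap from the HOMO of partner A to the LUMO of partner B at B3LYP-D3(BJ)/def2-SVP, 7.4 eV, is larger than the gap from the HOMO of partner B to the LUMO of partner A at B3LYP-D3(BJ)/def2-SVP, 5.2 eV.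

How high is the climb? The level is ωB97M-V/def2-TZVP//B3LYP-D3(BJ)/def2-SVP in the gas phase and the energies are given in free energy (low modes after Grimme, 1 atm), unless something else is named; a barrier is counted from the separated molecules. The step as a whole carries a reaction energy of -93.2 kcal/mol in free energy (low modes after Grimme, 1 atm) between the separate, relaxed molecules of the two sides at ωB97M-V/def2-TZVP//B3LYP-D3(BJ)/def2-SVP in the gas phase. Reaching the saddle point has its price in each partner: the electronic distortion energy of partner B at B3LYP-D3(BJ)/def2-SVP in the gas phase, 14.1 kcal/mol, is smaller than that of partner A, 21.4 kcal/mol. The 21.4 kcal/mol of electronic energy to distort partner A, the 14.1 kcal/mol of electronic energy to distort partner B and the electronic interaction energy of -14.4 kcal/mol between them add up to the barrier of 21.1 kcal/mol in electronic energy above the separated molecules at B3LYP-D3(BJ)/def2-SVP in the gas phase. Counted in free energy, the climb comes to a 39.7 kcal/mol barrier in free energy (low modes after Grimme, 1 atm) above the separated molecules at ωB97M-V/def2-TZVP//B3LYP-D3(BJ)/def2-SVP in the gas phase. The blind forecast of 32.0 kcal/mol for the barrier in free energy (low modes after Grimme, 1 atm) above the separated molecules at ωB97M-V/def2-TZVP//B3LYP-D3(BJ)/def2-SVP in the gas phase came out 7.7 kcal/mol too low.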